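Start with the drawing, and read off which groups sit on or next to the reacting atoms: `CC(=O)[C:2]1=[CH:9][C@H:1](C)[S:7](=O)(=O)[CH2:6]1>>CC(=O)[C:2](/[CH:9]=[CH:1]/C)=[CH2:6].O=[S:7]=O`. As drawn, from left to right, this step is a cheletropic loss of sulfur dioxide from a 3-sulfolene to a diene.

What do you have on the left? One molecule, a five-membered ring with a sulfone in it. Its sulfur, S7, is bonded to C1 and to C6. C1 bears a methyl group and is a stereocentre, C6 is a methylene, and C2 bears an acetyl group and is joined to C9 by the double bond of the ring. And on the right? Two molecules: sulfur dioxide, which is S7 with its two oxygens, and an open-chain diene whose four chain carbons run C6, C2, C9, C1. Which bonds are gone? C1-S7 breaks and C6-S7 breaks. Which bonds are new? Among these atoms, no pair gains a bond where the left side has none; the new double bonds lie between carbons already joined. C1-C9 rises to a double bond, C2-C6 rises to a double bond, and C9-C2 drops to a single bond. What becomes of the stereocentre? On the right, C1 is a carbon of the C1-C9 double bond, drawn trans, with the methyl group and C2 on opposite sides, and the drawing has a stereocentre there no longer.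

The geometries, the harmonic frequencies and the energies all come from one level, B3LYP-D3(BJ)/def2-SVP in the gas phase; the class is one in which one molecule becomes two; both reaction energies are differences between the separate, relaxed molecules of the two sides, product side less reactant side. For this step the calculation gives a reaction energy of 10.8 kcal/mol in electronic energy and of 7.3 kcal/mol with zero-point energy: its correction is -3.5 kcal/mol. Every vibration keeps some energy even at absolute zero, its zero-point energy; one molecule ends as two, so some vibrations have turned into free motion, and the product side holds less zero-point energy. Leaving the class aside and counting all 8,144 computed steps in which one molecule becomes two, none larger than 24 non-hydrogen atoms, the correction has a median of -3.8 kcal/mol, and four in five lie between -5.0 kcal/mol and -2.4 kcal/mol; a step of an unknown class can go by this: take 3.8 kcal/mol off its electronic reaction energy, give or take 1.4 kcal/mol. In this class by itself 493 steps are counted: a median correction of -3.5 kcal/mol, with four in five from -3.8 kcal/mol to -3.2 kcal/mol; this step lies inside that range. To estimate the reaction energy with zero-point energy of a further step of this class, take 3.5 kcal/mol off its electronic reaction energy and allow 0.3 kcal/mol, that range's farthest reach from its median; neither margin says how accurate a reaction energy is at this level: each measures the spread of the correction. For this step the coarser estimate is 7.0 kcal/mol, the computed value 7.3 kcal/mol: 0.3 kcal/mol away, inside the coarser rule's margin of 1.4 kcal/mol. The class's rule on this step: 10.8 kcal/mol less 3.5 kcal/mol gives 7.3 kcal/mol, which is the computed value to the tenth; the nearer estimate is the class's. On the same geometries the more reliable ωB97M-V/def2-TZVP gives this step an electronic reaction energy of +20.2 kcal/mol.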